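The question: for the step `COC(=O)C[S:1][O:9][CH2:4][C:8]#[CH:7]>>COC(=O)C[S@@:1]([CH:7]=[C:8]=[CH2:4])=[O:9]`, which bonds change between the labelled atoms, how high is the barrier, and what is to be allowed for on a next step of its class?

In the reactant, S1 has two neighbours: O9 and a methylene carbon carrying a methyl ester group. O9 links S1 to C4, a methylene carbon, and C4 is bonded to C8 of an alkyne. C7 is the terminal alkyne carbon, and C7-C8 is drawn as a triple bond. Apart from the chain atoms themselves, C4 and C7 carry hydrogen and no other substituent. The ester group is separated from S1 by its methylene carbon, and none of its bonds changes.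

The step drawn here, read from left to right, is a [2,3]-sigmatropic rearrangement of a propargylic sulfenate to an allenyl sulfoxide.

One bond forms and one breaks. C7-S1 forms, joining the terminal alkyne carbon to sulfur. C4-O9 breaks, so O9 remains bonded to S1 alone. C8-C4 rises to a double bond, and O9-S1 rises to a double bond. C7-C8, a triple bond in the reactant, is a double bond in the product. At the saddle point the reacting atoms S1, O9, C4, C8 and C7 form a ring of five atoms. In the product, C7, C8 and C4 make up an allene chain: C7 bears S1 and one hydrogen, C8 bears no hydrogen, and C4 is a terminal methylene. S1 now bears three groups, namely O9, C7 and the ester-bearing methylene carbon, and it is drawn with one defined configuration.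

Counted from the reactant at its lowest located minimum: electronic energies, gas phase, geometries from B3LYP-D3(BJ)/def2-SVP throughout.

The barrier of this step: 23.8 kcal/mol at B3LYP/def2-SVP; 20.7 kcal/mol at B3LYP-D3(BJ)/def2-SVP; the move, -3.1 kcal/mol.

Of its class 65 steps are computed alike: for them that move has a median of -2.3 kcal/mol, and eight of ten lie between -4.0 kcal/mol and -0.8 kcal/mol: this step lies inside that span.

The barrier at B3LYP/def2-SVP with the class's median added came within 1.7 kcal/mol of the barrier at B3LYP-D3(BJ)/def2-SVP in eight of ten or more of these steps: allow for as much on a next step of the class.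

On this step itself 23.8 kcal/mol with the median added gives 21.5 kcal/mol, 0.8 kcal/mol from the 20.7 kcal/mol at B3LYP-D3(BJ)/def2-SVP: within that allowance; taken as it is, the barrier at B3LYP/def2-SVP misses that at B3LYP-D3(BJ)/def2-SVP by 3.1 kcal/mol; this step is itself among the 65 steps counted.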